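The para-chlorophenyl group of `Clc1ccc([C:6]2=[CH:7][CH2:3][CH2:5]2)cc1>>Clc1ccc([C:6]([CH:7]=[CH2:3])=[CH2:5])cc1` sits on C6, one of the two alkene carbons of the small ring, and the other alkene carbon, C7, bears one hydrogen. As drawn, from left to right, this step is an electrocyclic ring opening of a cyclobutene. The reactant, `Clc1ccc([C:6]2=[CH:7][CH2:3][CH2:5]2)cc1`, is built on a ring of four carbon atoms: C6, C7, C3 and C5. C6 holds no hydrogen, and its three neighbours are C7, C5 and a carbon of the benzene ring. C7 is bonded to C3 as well as to C6. C3 and C5 are methylene carbons, each with two hydrogens; they are bonded to each other, and C5 is also bonded to C6. The aryl group is the sole substituent on the small ring, and the chlorine stands on the benzene ring at the carbon opposite the one bonded to C6. C3-C5, the single bond between the two methylene carbons, breaks, and the four-membered ring is lost. C3-C7 rises to a double bond. C6-C5 rises to a double bond. C7-C6 drops to a single bond. Each of C6, C7, C3 and C5 stands in two of the four bonds that change. No new connection between atoms appears, as the three bonds that change order join atoms already bonded in the reactant. The bonds to hydrogen, the carbon-chlorine bond, the bonds of the benzene ring and the bond from that ring to C6 are absent from the list of changes. In the product, `[CH2:3]=[CH:7][C:6](=[CH2:5])c1ccc(Cl)cc1`, an isomer of the reactant and an open-chain diene, C3 and C5 are terminal methylene carbons, C7 still bears its hydrogen and C6 still bears the aryl group. B3LYP-D3(BJ)/def2-SVP for energies, geometries and harmonic frequencies alike, an ideal gas at 298.15 K and 1 atm; in this class one molecule passes through the saddle point, and barriers count from the reactant at its lowest located minimum. A Gibbs free energy of activation adds to the electronic barrier the changes in zero-point energy, thermal enthalpy and, times minus the temperature, entropy. 35.5 kcal/mol in electronic energy, 33.9 kcal/mol in free energy: a correction of -1.6 kcal/mol. In the 208 reactions counted for this class the median correction is -1.8 kcal/mol, four in five from -2.5 kcal/mol to -1.3 kcal/mol; here it lies inside that range. Taking 1.8 kcal/mol off the electronic barrier of each of these reactions gave the one in free energy to within 0.7 kcal/mol in at least four cases in five: the margin to keep. Here: 33.7 kcal/mol with the median correction, 33.9 kcal/mol by the calculation: 0.2 kcal/mol apart, inside the margin.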